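`CC(C)(C)/[CH:2]=[N+:9](/C)[O-:5].N#CC[C:3]#[CH:8]`

Start with what sits where. The nitrone carbon C2 bears a tert-butyl group and one hydrogen. N9 carries a methyl group and is bonded to O5, with the formal positive charge on N9 and the negative one on O5. In the alkyne, C3 bears a cyanomethyl group and the terminal C8 bears one hydrogen. The reaction as drawn is `CC(C)(C)/[CH:2]=[N+:9](/C)[O-:5].N#CC[C:3]#[CH:8]>>CC(C)(C)[C@H:2]1[N:9](C)[O:5][CH:8]=[C:3]1CC#N`.

The step drawn here, read from left to right, is a 1,3-dipolar cycloaddition of a nitrone to an alkyne.

The new bonds are C2-C3 and O5-C8, and the reacting atoms form a ring of five atoms at the transition state. C2-N9 drops to a single bond, and C3-C8 drops to a double bond.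

What could be said of the climb from these structures alone? The forecaster reasoned that the cyano group is insulated by a methylene and that it would pull on the alkyne only mildly. The forecaster judged the nitrone a fairly typical dipole. The tert-butyl group on C2 should raise the barrier a little as the cyanomethyl group on C3 comes up to that carbon.

And the energy of the whole step? The forecaster expected a strongly exothermic step, with a triple bond and a carbon-nitrogen double bond traded for two new sigma bonds and a ring double bond. The weak oxygen-nitrogen bond in the ring should temper that release, and the lost stabilisation of the nitrone should temper it too.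

What must be fixed before a number can mean anything? The setting, unless another is named: electronic energy, ωB97M-V/def2-TZVP//B3LYP-D3(BJ)/def2-SVP, the gas phase, with a barrier measured from the separated molecules.

How high, then, is the saddle point above that zero? The calculation gives a 14.6 kcal/mol barrier at ωB97M-V/def2-TZVP//B3LYP-D3(BJ)/def2-SVP in the gas phase, in electronic energy, above the separated molecules. The blind forecast of 18.0 kcal/mol for the barrier in electronic energy above the separated molecules at ωB97M-V/def2-TZVP//B3LYP-D3(BJ)/def2-SVP in the gas phase proved 3.4 kcal/mol too high.

Does the count change if it starts from the complex of the two partners? That zero yields a 22.3 kcal/mol barrier at ωB97M-V/def2-TZVP//B3LYP-D3(BJ)/def2-SVP in the gas phase, in electronic energy, above the complex of the two partners. And how far apart do the two zeros lie with the method that made the geometries? Counted from the complex of the two partners the barrier in electronic energy at B3LYP-D3(BJ)/def2-SVP in the gas phase is 9.4 kcal/mol higher than counted from the separated molecules. Keep basis-set superposition in mind: with a double-zeta basis, partners that sit close use each other's basis functions, so the complex and the saddle point both come out a few kcal/mol too low relative to the separated molecules.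

The next question concerns the method. Does the height stay put when the functional changes and the structures stay fixed? Level after level on the same structures (the saddle point and the minima on both sides, from B3LYP-D3(BJ)/def2-SVP), the barrier in electronic energy above the separated molecules in the gas phase reads 9.8 kcal/mol at B3LYP-D3(BJ)/def2-SVP, 14.0 kcal/mol at M06-2X/6-311+G(d,p), 11.5 kcal/mol at M06-2X/6-31G(d), 14.9 kcal/mol at ωB97X-D/6-311+G(d,p) and 14.6 kcal/mol at ωB97M-V/def2-TZVP.

What does each move away from the geometry's own method amount to? First, from B3LYP-D3(BJ)/def2-SVP to M06-2X/6-31G(d)//B3LYP-D3(BJ)/def2-SVP the barrier, counted from the separated molecules, rises by 1.7 kcal/mol; both barriers are in electronic energy in the gas phase. Next, from B3LYP-D3(BJ)/def2-SVP to M06-2X/6-311+G(d,p)//B3LYP-D3(BJ)/def2-SVP the barrier, counted from the separated molecules, rises by 4.2 kcal/mol; both barriers are in electronic energy in the gas phase. Last, from B3LYP-D3(BJ)/def2-SVP to ωB97X-D/6-311+G(d,p)//B3LYP-D3(BJ)/def2-SVP the barrier, counted from the separated molecules, rises by 5.1 kcal/mol; both barriers are in electronic energy in the gas phase.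

Where does the step lead? The path ends with a -45.5 kcal/mol reaction energy at ωB97M-V/def2-TZVP//B3LYP-D3(BJ)/def2-SVP in the gas phase, in electronic energy, between the minima at the two ends of the path. The same minima show a -43.4 kcal/mol reaction energy at B3LYP-D3(BJ)/def2-SVP in the gas phase, in electronic energy, between the minima at the two ends of the path. The step also carries a -53.2 kcal/mol reaction energy at ωB97M-V/def2-TZVP//B3LYP-D3(BJ)/def2-SVP in the gas phase, in electronic energy, between the separate, relaxed molecules of the two sides. The blind forecast of -35.0 kcal/mol for the reaction energy in electronic energy between the separate, relaxed molecules of the two sides at ωB97M-V/def2-TZVP//B3LYP-D3(BJ)/def2-SVP in the gas phase proved 18.2 kcal/mol too high.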